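`[H]/N=[CH:4]\[C:9](=O)O.OCC[NH2:2]`

H2-C9, N2-C4, N2-H2 and C9-C4 are the bonds to be made and broken in `[H]/N=[CH:4]\[C:9](=O)O.OCC[NH2:2]>>[H]/N=[CH:4]\[NH:2]CCO.O=[CH:9]O`. A carbon-hydrogen bond forms, a carbon-nitrogen bond forms, a carbon-carbon bond breaks and a hydrogen-nitrogen bond breaks: this step and the other members of its class, steps that start from two molecules, taken from a public data set and computed anew, share this pattern of bonds. In the steps of one class the same bonds change and the same ones share an atom; the members have at most 10 non-hydrogen atoms.

What are the two molecules? One is an acid: its carboxyl carbon C9 carries a carbonyl oxygen and a hydroxyl group and is joined to C4. C4 carries one hydrogen and a double bond to an imine nitrogen, which has a hydrogen of its own. The other is aminoethanol, and you find its amine nitrogen N2 carrying H2, another hydrogen and a two-carbon chain that ends in a hydroxyl group. What happens between them? C9-C4 breaks and N2-H2 breaks; N2-C4 forms and H2-C9 forms. At the saddle point the reacting atoms form a ring of four atoms: N2, H2, C9 and C4. And what do you get? C4 now bears two nitrogens, the imine nitrogen and N2, and N2 has one hydrogen and its chain. C9 now bears the former H2, and that molecule is formic acid.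

Counted from the separated molecules: electronic energies, gas phase, geometries from B3LYP-D3(BJ)/def2-SVP throughout. From M06-2X/def2-TZVP to ωB97M-V/def2-TZVP this step's barrier goes from 71.8 kcal/mol to 72.9 kcal/mol: by +1.1 kcal/mol. The 90 steps of its class computed alike show +0.6 kcal/mol in the median for that change, eight of ten between +0.1 kcal/mol and +1.1 kcal/mol: this step lies at the upper edge of that span. What carries over to a next step computed alike is the barrier at M06-2X/def2-TZVP plus the class's median, with an allowance of 0.5 kcal/mol, as an estimate of the barrier at ωB97M-V/def2-TZVP: the sum lay that near in eight of ten or more of the steps counted. If nothing is added, this step's barrier at M06-2X/def2-TZVP is 1.1 kcal/mol off the one at ωB97M-V/def2-TZVP; the sum with the median, 72.4 kcal/mol, is 0.5 kcal/mol off, within the allowance. The 90 steps counted include this step.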